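`[BH3-:4][NH3+:3].C/[CH:8]=[N:7]/c1ccc(F)cc1`

Make H3-N7 and H4-C8, break H3-N3 and B4-H4, on this drawing: `[BH3-:4][NH3+:3].C/[CH:8]=[N:7]/c1ccc(F)cc1>>[BH2:4][NH2:3].C[CH2:8][NH:7]c1ccc(F)cc1`. The step drawn here, read from left to right, is a transfer of two hydrogens from an amine borane to an imine. Left side, the amine borane `[BH3-:4][NH3+:3]`: B4 and N3 are joined, B4 holds three hydrogens and a formal minus charge, and N3 holds three hydrogens and a formal plus charge. H4 is one of the hydrogens on B4, H3 one of those on N3. Its partner is the imine `C/[CH:8]=[N:7]/c1ccc(F)cc1`. C8 is double-bonded to N7 and also carries a methyl group and one hydrogen. N7 holds no hydrogen; its other substituent is a benzene ring with a fluorine para to N7. Right side, `[BH2:4][NH2:3]` has B4 joined to N3, two hydrogens on each atom and no formal charges. The second product is the amine `C[CH2:8][NH:7]c1ccc(F)cc1`. H4 passes from B4 to C8, which makes C8 the methylene carbon of an ethyl group on N7. H3 passes from N3 to N7, and C8-N7 drops to a single bond. N7 ends up with three substituents: the former H3, the ethyl group and the fluorinated ring.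

One set of geometries, optimised at B3LYP-D3(BJ)/def2-SVP, serves both levels; the energies are electronic, in the gas phase; by reaction energy is meant the difference between the separate, relaxed molecules of the two sides. The reaction energy of this step is -29.7 kcal/mol at B3LYP-D3(BJ)/def2-SVP, -28.4 kcal/mol at B3LYP-D3(BJ)/def2-TZVP; that is a shift of +1.3 kcal/mol. Over 127 counted steps of this class, shifts run from +0.5 kcal/mol to +1.8 kcal/mol in eight cases of ten, with a median of +1.1 kcal/mol; among those counted, this step lies inside that span. As to a further step of the class, add 1.1 kcal/mol to its reaction energy at B3LYP-D3(BJ)/def2-SVP to estimate the one at B3LYP-D3(BJ)/def2-TZVP; 0.7 kcal/mol is the margin, as far as that span reaches from the median; what the margin covers is the shift's spread among the counted steps, not the error of either level. Applied to this step, the rule turns -29.7 kcal/mol into -28.6 kcal/mol (plus 1.1 kcal/mol); the value computed at B3LYP-D3(BJ)/def2-TZVP is -28.4 kcal/mol, a gap of 0.2 kcal/mol, inside the margin.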